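Look at `CC(C)OC(=O)[N:3]=[S@:2](C)[CH2:8][CH3:5]>>[CH2:5]=[CH2:8].CC(C)OC(=O)[NH:3][S:2]C` and name the bonds that have to be made and broken: H5-N3 forms, H5-C5 breaks and C8-S2 breaks. The step drawn here, read from left to right, is a syn elimination of a sulfilimine over five centres, the nitrogen taking the beta hydrogen, giving an alkene and a sulfenamide.

What stands on the left? One molecule, the sulfilimine `[CH3:5][CH2:8][S@@:2](C)=[N:3]C(=O)OC(C)C`. Its sulfur, S2, is a stereocentre as drawn, with three neighbours: N3, C8 and the carbon of a methyl group. C8 and C5 make up the ethyl group on that sulfur, with C8 as the methylene end and C5 as the methyl end. H5 is one of the three hydrogens on C5. What sits on N3? An isopropoxycarbonyl group, and no hydrogen yet.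

And on the right? Two molecules. One is ethene, `[CH2:5]=[CH2:8]`, which holds both carbons of the old ethyl group: C5-C8 rises to a double bond. The other is the sulfenamide `CSNC(=O)OC(C)C`. Its sulfur has two neighbours, and it is no stereocentre as drawn. The sulfur-nitrogen link is drawn double on the left and single on the right. Where does H5 end up? On the nitrogen of the sulfenamide, and ethene carries none of the atoms of the carbamate part.

The class is one in which one molecule becomes two; everything here is at B3LYP-D3(BJ)/def2-SVP in the gas phase, the geometries and harmonic frequencies too; each reaction energy is the difference between the separate, relaxed molecules of the two sides: what the product side has, less what the reactant side has; 298.15 K, every species an ideal gas at 1 atm; the entropy term means minus the temperature times the entropy of the product side less that of the reactant side, so lost entropy shows as a plus. This step's reaction energy: -5.6 kcal/mol in electronic energy, -19.0 kcal/mol in free energy; the correction is -13.4 kcal/mol. -11.9 kcal/mol is the entropy term by itself: splitting one molecule into two trades vibration for translation and rotation; the remaining -1.5 kcal/mol of the correction comes from zero-point energy and thermal enthalpy. Over all 8,900 computed steps in which one molecule becomes two, whatever their class, none larger than 27 non-hydrogen atoms, the corrections centre on a median of -15.2 kcal/mol, with four in five between -17.1 kcal/mol and -13.4 kcal/mol; for a step whose class is not counted, that gives the rule by the count of molecules: electronic reaction energy less 15.2 kcal/mol, margin 1.9 kcal/mol. That margin comes from the steps counted, most of which lose a small molecule, and does not hold for every class: many steps that split a molecule take off about 18 kcal/mol. In this class by itself 95 steps are counted: a median correction of -13.7 kcal/mol, with four in five from -15.0 kcal/mol to -13.3 kcal/mol; this step lies inside that range. Knowing the class sharpens the estimate: take 13.7 kcal/mol off the electronic reaction energy of a further step to reach the one in free energy, margin 1.3 kcal/mol (how far that range reaches from its median: at least four in five of the counted steps stay within that margin); neither margin says how accurate a reaction energy is at this level: each measures the spread of the correction. The rule by the count of molecules, worked on this step, gives -20.8 kcal/mol where the calculation has -19.0 kcal/mol: 1.8 kcal/mol apart, inside that rule's margin of 1.9 kcal/mol. The class's rule, worked likewise: -5.6 kcal/mol less 13.7 kcal/mol gives -19.3 kcal/mol, and that lies 0.3 kcal/mol from the computed -19.0 kcal/mol, inside the class's margin of 1.3 kcal/mol; the nearer estimate is the class's.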